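`FC(F)(F)c1ccc(/[CH:6]=[CH:3]/[CH2:4][SiH3:1])cc1>>FC(F)(F)c1ccc([C@@H:6]([CH:3]=[CH2:4])[SiH3:1])cc1`

`FC(F)(F)O/[CH:6]=[CH:3]/[CH2:4][SiH3:1]>>FC(F)(F)O[C@H:6]([CH:3]=[CH2:4])[SiH3:1]`

Each of the two reactions drawn here, read from left to right, is a 1,3-silyl shift of an allylsilane.

What stays the same in both reactions is the reacting framework: a chain of three carbons with a silyl group at one end. In each reactant, silicon Si1 is attached to the methylene carbon C4, C4 is singly bonded to C3, and C3 is doubly bonded to C6. The bond changes are also common to both reactions. Si1-C6 forms and Si1-C4 breaks, so the silyl group passes from one end of the three-carbon unit to the other. C4-C3 rises to a double bond, and C3-C6 drops to a single bond.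

The one group that is changed is the substituent on C6, an atom that gains a bond. In the 4-(trifluoromethyl)phenyl member, C6 carries a benzene ring with a trifluoromethyl group on the ring carbon opposite the point of attachment. In the trifluoromethoxy member, C6 carries an oxygen atom linked to a trifluoromethyl group. Each product is an isomer of its reactant and has a terminal alkene between C3 and C4. Its C6 bears a hydrogen, the silyl group, the vinyl unit and the unchanged substituent of that member.

No lower barrier is named where the two lie within 1.0 kcal/mol; the zero of both barriers is the reactant at its lowest located minimum; both kinds of energy are asked on one set of geometries, optimised at B3LYP-D3(BJ)/def2-SVP, with the harmonic frequencies from there; all barriers here come from one level, B3LYP-D3(BJ)/def2-SVP, in the gas phase; a free energy here means 298.15 K and an ideal gas at 1 atm for every molecule.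

The 4-(trifluoromethyl)phenyl member comes to a barrier of 47.5 kcal/mol in electronic energy, the trifluoromethoxy member to one of 53.7 kcal/mol; between the two lies a gap of 6.2 kcal/mol, the 4-(trifluoromethyl)phenyl member being the lower.

For the 4-(trifluoromethyl)phenyl member the barrier in free energy is 48.1 kcal/mol, for the trifluoromethoxy member it is 54.0 kcal/mol; between the two lies a gap of 5.9 kcal/mol, the 4-(trifluoromethyl)phenyl member being the lower.

The change from electronic energy to free energy moves the 4-(trifluoromethyl)phenyl member's barrier by +0.6 kcal/mol and the trifluoromethoxy member's by +0.3 kcal/mol; the gap between the two, counted as the trifluoromethoxy member's barrier less the 4-(trifluoromethyl)phenyl member's, changes from +6.2 kcal/mol to +5.9 kcal/mol, by 0.3 kcal/mol.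

With 245 pairs of 186 reactions of this class counted, barriers move by 0.4 kcal/mol in the median, gaps by 0.3 kcal/mol, each taken without its sign; in eight of ten pairs the gap moves by 0.6 kcal/mol at most; counted over the 158 pairs whose gap is called in electronic energy: the same order in free energy in 145, the other order in none, too close to call in 13; the count holds this pair too.

If a further pair of this class is in question, take the gap in electronic energy as the estimate of the gap in free energy, usually to within 0.6 kcal/mol; a single barrier moves further, though by less than twice as much: 0.4 kcal/mol in the median against 0.3 kcal/mol; what is counted is how the change of the kind of energy carries through a pair, not the error of the harmonic treatment.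

This pair's own move of the gap, 0.3 kcal/mol, lies within the 0.6 kcal/mol of eight in ten; the pair's order holds: the 4-(trifluoromethyl)phenyl member has the lower barrier in electronic energy and in free energy.

How often such an estimate holds was counted on some computed cases of the class; for further cases it may hold less often.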